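The bonds to make in `C/[N+:4]([CH2-:8])=[CH:9]/C#N.CS[C:3]#[CH:5]>>CS[C:3]1=[CH:5][C@H:9](C#N)[N:4](C)[CH2:8]1` are C9-C5 and C8-C3, and nothing has to break outright. C5-C3 drops to a double bond in the same step.

On the left I see two fragments of a ring. `[CH2-:8]/[N+:4](C)=[CH:9]\C#N` is the three-atom unit, an azomethine ylide. C8 is a methylene end with the formal negative charge, N4 carries a methyl group and the formal positive charge, and C9 is a carbon with one hydrogen and a cyano group, joined to N4 by a double bond as drawn. `[CH:5]#[C:3]SC` is the two-atom unit, a terminal alkyne with a methylthio group on C3 and a hydrogen on C5.

Now pair up the ends. The drawing joins C8 to C3 and C9 to C5, so the carbon with the sulfur ends up beside the methylene, and the carbon with the hydrogen ends up beside the carbon with the cyano group.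

Count round the product `CS[C:3]1=[CH:5][C@H:9](C#N)[N:4](C)[CH2:8]1`: N4, C8, C3, C5, C9 and back to N4 make a five-membered ring with one nitrogen. The ring keeps one carbon-carbon double bond, between C3 and C5, with the methylthio group still on C3. N4 now has three single bonds, to its methyl group, C8 and C9, and the formal charges are gone, so the product is a neutral tertiary amine. C9 is a stereocentre as drawn, bearing the cyano group and one hydrogen, and C8 is a ring methylene. The cyano group and the methylthio group come through the step with their own bonds unchanged. Every atom of the two partners ends up in the one product, with no by-product to remove.

What I want from the calculation is the height of the barrier for this one step.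

No structure was relaxed in a solvent: each number there rests on single points at the gas-phase geometries and is set against the gas phase; energies are electronic, at B3LYP-D3(BJ)/def2-SVP, the barrier counted from the complex of the two partners; 0.5 kcal/mol or less counts as about the same.

For this ring closure, the calculation finds a barrier of 5.0 kcal/mol in the gas phase.

For acetonitrile, the conductor-like model raises the barrier by 1.0 kcal/mol; SMD raises it by 0.7 kcal/mol.

For toluene, the conductor-like model raises the barrier by 0.5 kcal/mol; SMD raises it by 0.2 kcal/mol: both count as about the same as in the gas phase.

In the conductor-like model the barrier comes out about the same in acetonitrile and in toluene: 0.5 kcal/mol apart.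

By charge is meant the IAO charge.

The labelled atoms are C8, N4 and C9 of the ylide and C3 and C5 of the alkyne; at them C9-C5 and C8-C3 form and C5-C3 drops to a double bond.

Signs aside, the labelled atoms bear 0.11 e less charge at the transition state than at the reactant end of the path.

Of every 100 steps computed alike whose labelled atoms bear over 0.10 e less charge, signs aside, at the transition state, acetonitrile in the conductor-like model lowers the barrier in 31, leaves it about the same in 38 and raises it in 31: this step is one of the 31 with the higher barrier; in SMD acetonitrile raises this step's barrier.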